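The question is which bonds change between which atoms in the step `CO[c:3]1o[cH:7][cH:4][cH:9]1.C/[CH:2]=[CH:5]/C=O>>CO[C@@:3]12O[C@@H:7]([CH:4]=[CH:9]1)[C@@H:2](C)[C@@H:5]2C=O`, and what each reacting atom bears once it is over. In the furan `CO[c:3]1[cH:9][cH:4][cH:7]o1`, C3 carries a methoxy group and is bonded to the ring oxygen and to C9. C7 carries a hydrogen and is bonded to the ring oxygen and to C4, while C4 and C9 each carry a hydrogen and are bonded to each other. The furan ring holds five atoms: C3, C9, C4, C7 and the oxygen. In the aldehyde `C/[CH:2]=[CH:5]/C=O`, a double bond joins C5, which carries the formyl group and a hydrogen, to C2, which carries a methyl group and a hydrogen; the methyl and formyl groups stand trans across it. The step drawn here, read from left to right, is a Diels-Alder reaction. Two bonds form, each between a carbon of the furan and a carbon of the aldehyde: C3-C5 is a new bond from the methoxy-bearing carbon to the formyl-bearing carbon, and C7-C2 is a new bond from the hydrogen-bearing carbon beside the ring oxygen to the methyl-bearing carbon. No bond breaks. C3-C9 drops to a single bond, C4-C7 drops to a single bond, and C5-C2 drops to a single bond, whereas C9-C4 rises to a double bond. In the product `CO[C@:3]12[CH:9]=[CH:4][C@H:7](O1)[C@@H:2](C)[C@@H:5]2C=O`, the oxygen bridges C3 and C7 of a new bridged bicycle; C3 bears the methoxy group, the bridging oxygen, C9 and C5, and C7 bears a hydrogen, the bridging oxygen, C4 and C2. Geometries from B3LYP-D3(BJ)/def2-SVP; on them electronic energies in the gas phase, barriers from the separated molecules. At B3LYP-D3(BJ)/def2-SVP this step's barrier is 10.4 kcal/mol, at B3LYP-D3(BJ)/def2-TZVP 14.8 kcal/mol: a move by +4.4 kcal/mol. Over 3,831 steps of the class, computed alike, that change has a median of +4.1 kcal/mol; its middle eight tenths run from +3.3 kcal/mol to +5.1 kcal/mol: this step lies inside that span. Add the class's median to a barrier at B3LYP-D3(BJ)/def2-SVP: in eight of ten or more of these steps the sum lay within 1.0 kcal/mol of the barrier at B3LYP-D3(BJ)/def2-TZVP; on a next step of the class allow for as much. This step's own sum, 14.5 kcal/mol, misses its barrier at B3LYP-D3(BJ)/def2-TZVP by 0.3 kcal/mol: within the allowance.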